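`CC[C:8](=[O:7])/[C:3](C)=[C:5](/C)[O:1][C:6](C)=O`

A: The bond to make is O7-C6 and the bond to break is O1-C6, in `CC[C:8](=[O:7])/[C:3](C)=[C:5](/C)[O:1][C:6](C)=O>>CC/[C:8]([O:7][C:6](C)=O)=[C:3](\C)[C:5](C)=[O:1]`.

B: What does C6 carry?

A: C6 is the carbonyl carbon of an acetyl group. On the left it hangs on O1, the enol oxygen on C5. On the right it hangs on O7, the oxygen that stands as the ketone oxygen on C8 in the reactant.

B: Does anything else at C6 change?

A: C6 keeps its methyl group and its carbonyl oxygen on both sides, so O7-C6 and O1-C6 are the two bonds that change there.

B: What lies between the two oxygens?

A: Three carbons, C8, C3 and C5. C8 carries the ethyl group, and C3 and C5 carry one methyl group each. Neither side bears a formal charge.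

B: On which side of the double bond does O1 stand?

A: As drawn, O1 and C8 stand on the same side of the C3-C5 double bond. In the product, O7 and C5 stand on the same side of the C8-C3 double bond.

B: And what happens along the chain when the acetyl group changes oxygen?

A: Its two double bonds shift by one place. C8-C3 rises to a double bond and C3-C5 drops to a single bond. O7-C8 drops to a single bond and C5-O1 rises to a double bond.

B: So the ketone and the enol acetate swap ends.

A: Yes. The ketone stands at C8 in the reactant, with the ethyl group on it, and at C5 in the product, with a methyl group on it. The enol acetate oxygen stands on C5 in the reactant and on C8 in the product. Both sides hold one ketone and one enol acetate.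

B: How high is the pass for this transfer?

A: Each number in a solvent rests on single points at the gas-phase geometries, in electronic energy at B3LYP-D3(BJ)/def2-SVP, and is set against the gas phase; the barrier is counted from the minimum at the reactant end of the path; up to 0.5 kcal/mol counts as about the same. The calculation finds a barrier of 12.7 kcal/mol in the gas phase for the transfer of the acetyl group from O1 to O7.

B: The conductor-like model leaves the barrier unchanged to the tenth of a kcal/mol in acetonitrile and leaves it unchanged to the tenth of a kcal/mol in toluene: both count as about the same as in the gas phase.

A: SMD lowers the barrier by 0.5 kcal/mol in acetonitrile and lowers it by 0.5 kcal/mol in toluene: both count as about the same as in the gas phase.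

B: Which of the two continuum models is used, the conductor-like one or SMD, moves the barrier by no more than 0.5 kcal/mol for either solvent. By charge is meant the IAO charge.

A: The labelled atoms are the two oxygens O1 and O7, the acetyl carbon C6 and the chain carbons C8, C3 and C5, and at them O7-C6 forms, O1-C6 breaks, C8-C3 and C5-O1 rise to double bonds, and O7-C8 and C3-C5 drop to single bonds. Signs aside, the labelled atoms bear 0.14 e more charge at the transition state than at the reactant end of the path. Take 100 steps computed alike whose labelled atoms bear over 0.10 e more charge, signs aside, at the transition state: acetonitrile in the conductor-like model lowers the barrier in 64 of them, leaves it about the same in 20 and raises it in 16; this step is among the 20 with about the same barrier; in SMD acetonitrile leaves this step's barrier about the same.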